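Let us put the step on the board: `O=C[C:8]([CH:5]=[CH2:1])=[CH2:7].c1cncc(C[CH:4]=[O:2])c1>>O=C[C:8]1=[CH:5][CH2:1][O:2][C@@H:4](Cc2cccnc2)[CH2:7]1`. Two bonds form, C7-C4 and C1-O2. C7-C8 and C5-C1 each drop to a single bond, and C8-C5 rises to a double bond. On the side of `[O:2]=[CH:4]Cc1cccnc1`, C4-O2 drops to a single bond. Reading around the product, we pass C8, C5, C1, O2, C4 and C7, a ring of six atoms. As drawn, from left to right, this step is a hetero-Diels-Alder reaction of a diene with a heterodienophile.

We optimise the saddle point and the minima on both sides at B3LYP-D3(BJ)/def2-SVP. At the saddle point the reacting atoms form a ring of six atoms, and the shape is exo. Now the open questions. How high is the barrier at that level? What does the reaction energy come to? And how far do those numbers differ at the other levels, each of them a single point on these geometries?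

Here the level is B3LYP-D3(BJ)/def2-SVP in the gas phase, energies are told in electronic energy and a barrier is measured from the separated molecules, save where something else is named. The calculation finds a barrier of 17.3 kcal/mol above the separated molecules, in electronic energy at B3LYP-D3(BJ)/def2-SVP in the gas phase. Across the whole step we write down a reaction energy of -32.6 kcal/mol between the separate, relaxed molecules of the two sides, in electronic energy at B3LYP-D3(BJ)/def2-SVP in the gas phase.

We now go through the other levels, one functional after another and one basis set after another, and we start by leaving out the dispersion term. This single point carries a barrier of 26.5 kcal/mol above the separated molecules, in electronic energy at B3LYP/def2-SVP//B3LYP-D3(BJ)/def2-SVP in the gas phase. Beside it we note a reaction energy of -25.8 kcal/mol between the separate, relaxed molecules of the two sides, in electronic energy at B3LYP/def2-SVP//B3LYP-D3(BJ)/def2-SVP in the gas phase. Going from B3LYP-D3(BJ)/def2-SVP to B3LYP/def2-SVP//B3LYP-D3(BJ)/def2-SVP, in electronic energy in the gas phase, raises the barrier, counted from the separated molecules, by 9.2 kcal/mol.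

Now the basis set changes. On the board goes a barrier of 25.2 kcal/mol above the separated molecules, in electronic energy at B3LYP/6-31G(d)//B3LYP-D3(BJ)/def2-SVP in the gas phase. Under it stands a reaction energy of -25.8 kcal/mol between the separate, relaxed molecules of the two sides, in electronic energy at B3LYP/6-31G(d)//B3LYP-D3(BJ)/def2-SVP in the gas phase. Going from B3LYP-D3(BJ)/def2-SVP to B3LYP/6-31G(d)//B3LYP-D3(BJ)/def2-SVP, in electronic energy in the gas phase, raises the barrier, counted from the separated molecules, by 7.9 kcal/mol.

The next level keeps that basis set and carries the dispersion term again. We write a barrier of 16.0 kcal/mol above the separated molecules, in electronic energy at B3LYP-D3(BJ)/6-31G(d)//B3LYP-D3(BJ)/def2-SVP in the gas phase. Next to it comes a reaction energy of -32.6 kcal/mol between the separate, relaxed molecules of the two sides, in electronic energy at B3LYP-D3(BJ)/6-31G(d)//B3LYP-D3(BJ)/def2-SVP in the gas phase. Going from B3LYP-D3(BJ)/def2-SVP to B3LYP-D3(BJ)/6-31G(d)//B3LYP-D3(BJ)/def2-SVP, in electronic energy in the gas phase, lowers the barrier, counted from the separated molecules, by 1.3 kcal/mol.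

Two further functionals remain. The one we take up now yields a barrier of 17.8 kcal/mol above the separated molecules, in electronic energy at PBE0-D3(BJ)/def2-TZVP//B3LYP-D3(BJ)/def2-SVP in the gas phase. With it goes a reaction energy of -36.5 kcal/mol between the separate, relaxed molecules of the two sides, in electronic energy at PBE0-D3(BJ)/def2-TZVP//B3LYP-D3(BJ)/def2-SVP in the gas phase. Going from B3LYP-D3(BJ)/def2-SVP to PBE0-D3(BJ)/def2-TZVP//B3LYP-D3(BJ)/def2-SVP, in electronic energy in the gas phase, moves the barrier, counted from the separated molecules, by 0.5 kcal/mol: the two values count as about the same.

That leaves the final line on the board. Here we have a barrier of 23.2 kcal/mol above the separated molecules, in electronic energy at ωB97M-V/def2-TZVP//B3LYP-D3(BJ)/def2-SVP in the gas phase. Alongside stands a reaction energy of -32.9 kcal/mol between the separate, relaxed molecules of the two sides, in electronic energy at ωB97M-V/def2-TZVP//B3LYP-D3(BJ)/def2-SVP in the gas phase. Going from B3LYP-D3(BJ)/def2-SVP to ωB97M-V/def2-TZVP//B3LYP-D3(BJ)/def2-SVP, in electronic energy in the gas phase, raises the barrier, counted from the separated molecules, by 5.9 kcal/mol.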